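`c1c(ccc(Cl)c1)[S:5]([C@:8]1([CH2:1][CH2:7][CH2:3][C@:4]([CH3:2])([CH2:9]CCC(=O)OC)[CH2:6]1)[c:10]1c(ccc(c1)F)F)(=O)=O`

Every bond stays in place on both sides of this step, and C4 and C8 keep the same groups. Here is the molecule: `c1c(ccc(Cl)c1)[S:5]([C@:8]1([CH2:1][CH2:7][CH2:3][C@:4]([CH3:2])([CH2:9]CCC(=O)OC)[CH2:6]1)[c:10]1c(ccc(c1)F)F)(=O)=O`. I read the moving part around the ring: C4, C3, C7, C1, C8, C6, then back to C4. C4 carries the methyl C2 and the ester chain that begins at C9. C8 carries the chlorophenyl sulfonyl group at S5 and the difluorophenyl ring at C10. C3, C7, C1 and C6 carry only hydrogens. The motion is a cyclohexane ring leaving its chair. I follow those ring atoms and let the groups ride along. Behind geometries and energies stands OrbMol v2, a neural network potential. In the chair, C9 on C4 is axial, C2 on C4 is equatorial, C10 on C8 is axial and S5 on C8 is equatorial. Whether this chair is the lower of the two was not computed.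

The forecaster saw a chair under unusual strain, with the chain at C9 and the aryl ring at C10 on the same face and only C6 between their ring carbons. It pictured the ring already flattening around C6 and the aryl face turning toward the chain. Leaving the chair looked like a release, as C4 and C8 could splay apart in a twist-boat, and it placed the end form well below the ordinary gap for cyclohexane. The barrier looked less clearly lowered, because flattening part of the ring eclipsed groups at the fully substituted carbons, and the large sulfonyl and aryl groups at C8 were costly to pass. It reasoned that the flattening ran through the C3, C7 and C1 segment, and that partial relief of the contact offset the cost, leaving the barrier a little below the ordinary value. Attraction between the folded ester chain and the aryl ring held the start down a little, so it went no lower.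

Now I turn to the computed path. The ring begins as a chair and finishes as a boat-like form. In the chair the ring's puckering amplitude is 0.58 Å, at the top 0.57 Å, in the boat-like form 0.74 Å. The measure is gas-phase electronic energy, from the starting minimum. How tall is the step? The path climbs to a saddle point 10.9 kcal/mol above the start. The path was traced from a single initial conformer. The guess of 8.5 kcal/mol for the barrier ended up 2.4 kcal/mol too low. Where does the path end? The second minimum sits 7.0 kcal/mol above the first. The guess for the end minus the start, 3.0 kcal/mol, proved 4.0 kcal/mol too low. The potential approximates ωB97M-V with def2-TZVPD. I stop at the end form, which keeps a return barrier of 3.9 kcal/mol. The inverted chair lies beyond this step and was not calculated.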